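`[CH:4]#[N+:7][O-:9].CC/[CH:1]=[CH:2]/[N+](=O)[O-]`

The ring in which the bonds change has five atoms: C4, N7 and O9 come from one reactant, C1 and C2 from the other. The first reactant is `[CH:4]#[N+:7][O-:9]`, an unbranched chain of three heavy atoms. C4 carries one hydrogen and no other substituent, a triple bond joins it to N7, and N7 is singly bonded to O9. As drawn, N7 has a formal positive charge and O9 a formal negative charge, so the molecule is neutral overall. The second reactant is `CC/[CH:1]=[CH:2]/[N+](=O)[O-]`, drawn with an (E) double bond between C1 and C2. C1 bears an ethyl group and one hydrogen; C2 bears a nitro group and one hydrogen.

The whole change is written `[CH:4]#[N+:7][O-:9].CC/[CH:1]=[CH:2]/[N+](=O)[O-]>>CC[C@H:1]1[CH:4]=[N:7][O:9][C@@H:2]1[N+](=O)[O-]`. Two bonds form: C4-C1 forms at one end of the double bond and O9-C2 forms at the other, while C1-C2 drops to a single bond and C4-N7 drops to a double bond.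

The product is `CC[C@H:1]1[CH:4]=[N:7][O:9][C@@H:2]1[N+](=O)[O-]`, a five-membered ring of three carbons, one nitrogen and one oxygen. Going round the ring, C4 is doubly bonded to N7, N7 is singly bonded to O9, O9 is bonded to C2, C2 to C1, and C1 back to C4. The hydrogen of C4 stays on that atom, which is now a ring carbon. The ethyl group stays on C1, the ring carbon bonded to C4 and C2. The nitro group stays on C2, the ring carbon bonded to O9 and C1, and it is unchanged as drawn. These two groups therefore stand on neighbouring ring atoms, each of which keeps its one hydrogen, and the product is drawn with a defined configuration at both. N7 and O9 carry no formal charge in the product.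

As drawn, this reaction is a 1,3-dipolar cycloaddition of a nitrile oxide to an alkene; a card of that class is counted over 40 such reactions that we have computed ourselves, each with a path that joins its two ends; all of them pair a nitrile oxide with an (E)-1,2-disubstituted alkene, come from parent structures in which the group on the nitrile oxide's carbon and the (E) group on the beta carbon of the nitroalkene are varied, and have 10 to 12 non-hydrogen atoms in all. Energies are electronic energies at ωB97M-V/def2-TZVP//B3LYP-D3(BJ)/def2-SVP in the gas phase; a barrier counts from the separated molecules. The card's barriers have a median of 12.3 kcal/mol; eight of ten lie between 8.7 kcal/mol and 15.9 kcal/mol. How far such an estimate carries, the members show: left out in turn and given the median of the others, they are missed by 3.2 kcal/mol on the mean; for 22% of them the estimate lies within two kcal/mol. This reaction's own estimate, made without it, is 11.7 kcal/mol. Its calculated barrier is 14.8 kcal/mol. Against the card's middle eight tenths this barrier lies inside the span. At 3.1 kcal/mol too low, the estimate's miss is about as large as the card's mean error of 3.2 kcal/mol. At the saddle point, for C4-C1 eight of ten of the card's reactions have 2.09 Å to 2.25 Å, the card estimates 2.19 Å, and the calculation gives 2.11 Å; for O9-C2 eight of ten of the card's reactions have 2.24 Å to 2.38 Å, the card estimates 2.31 Å, and the calculation gives 2.38 Å. As judged by how far its bonds have changed, the saddle point is early.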